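Two paths leave the same pair of starting molecules, `Br[C:1]#[N+:4][O-:6]` and `C/[CH:9]=[CH:3]/C(F)(F)F`, and they part over which atom of the one meets which carbon of the other. The bromine-bearing molecule is a short chain: bromine sits on C1, N4 stands in the middle with a positive formal charge, and O6 closes the chain with a negative formal charge. C1 and N4 are drawn with a triple bond between them. The alkene carries a methyl group on C9 and a trifluoromethyl group on C3, and these two carbons share the double bond. Each end of the chain, C1 and O6, takes up one new bond, and each new bond ends on one of the two alkene carbons. Two pairings exist. Path 1 is drawn as `Br[C:1]#[N+:4][O-:6].C/[CH:9]=[CH:3]/C(F)(F)F>>C[C@H:9]1[C:1](Br)=[N:4][O:6][C@@H:3]1C(F)(F)F`. Here C1-C9 forms and O6-C3 forms, which puts the trifluoromethyl-bearing carbon on the oxygen and the methyl-bearing carbon on the bromine-bearing carbon. Path 2 is drawn as `Br[C:1]#[N+:4][O-:6].C/[CH:9]=[CH:3]/C(F)(F)F>>C[C@H:9]1[O:6][N:4]=[C:1](Br)[C@@H:3]1C(F)(F)F`. Here C1-C3 forms and O6-C9 forms, which reverses both connections: the methyl-bearing carbon is now bonded to the oxygen, and the trifluoromethyl-bearing carbon to C1.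

In both products a ring of five atoms closes, built from C1, N4, O6, C3 and C9, with bromine still on C1. In both, C3-C9 drops to a single bond and C1-N4 drops to a double bond. The two products are constitutional isomers, with the same atoms joined in a different sequence around the ring. Three questions stand open. How long are the new bonds at each transition state, and how far have they come? How high does each transition state stand? And do the two products themselves differ in energy?

The bonds are taken up before any energy. By bond order is meant the Wiberg bond order in the IAO basis, at B3LYP-D3(BJ)/def2-SVP. Along path 1, the calculation locates a saddle point with C1-C9 at 2.24 Å and O6-C3 at 2.36 Å at the transition state of path 1. Both new bonds are still open contacts in this structure, and their progress can be stated for each. C1-C9 stands at 27% of its change in bond order, and O6-C3 stands at 21% of its change in bond order. The other pairing involves other atom pairs, and its optimised structure has C1-C3 at 2.30 Å and O6-C9 at 2.32 Å at the transition state of path 2. The same measure applies to this pair. C1-C3 stands at 25% of its change in bond order, and O6-C9 stands at 23% of its change in bond order. Placed on the whole reaction coordinate, the transition state is early in both paths.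

Energies enter at this point. Here the level is ωB97M-V/def2-TZVP//B3LYP-D3(BJ)/def2-SVP in the gas phase, energies are told in electronic energy and a barrier is measured from the separated molecules, save where something else is named. The question now is how high each of the two saddle points stands. In the calculation, going from path 2 to path 1 raises the barrier in electronic energy above the separated molecules at ωB97M-V/def2-TZVP//B3LYP-D3(BJ)/def2-SVP in the gas phase by 1.5 kcal/mol, from 10.2 kcal/mol to 11.7 kcal/mol. These two values settle the fork among the structures examined: path 2 is favoured over path 1, of the paths computed.

The product side comes next, with its two isomeric rings. For these, the reaction energy in electronic energy between the separate, relaxed molecules of the two sides at ωB97M-V/def2-TZVP//B3LYP-D3(BJ)/def2-SVP in the gas phase on path 2, -56.5 kcal/mol, and that on path 1, -56.3 kcal/mol, are about the same. One further comparison remains, with the energies from the method behind the geometries. There, the barrier in electronic energy above the separated molecules at B3LYP-D3(BJ)/def2-SVP in the gas phase on path 2, 5.4 kcal/mol, is lower than that on path 1, 6.7 kcal/mol.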